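`C1CCC([C:6]([CH:1]=[C:7]=[O:5])=[O:2])C1.C[C:8]#[CH:9]`

A cyclopentyl ring sits on the carbonyl carbon C6 of one reactant, a methyl group sits on the alkyne carbon C8 of the other, and the alkyne carbon C9 bears a single hydrogen: `C1CCC([C:6]([CH:1]=[C:7]=[O:5])=[O:2])C1.C[C:8]#[CH:9]>>C[c:8]1[c:7](=[O:5])[cH:1][c:6](C2CCCC2)[o:2][cH:9]1`. The step drawn here, read from left to right, is a [4+2] cycloaddition of an alpha-oxoketene with an alkyne to a 4H-pyran-4-one. The ketene `[O:5]=[C:7]=[CH:1][C:6](=[O:2])C1CCCC1` holds the chain O2, C6, C1, C7: O2 is the carbonyl oxygen on C6, C1 carries one hydrogen and lies between C6 and C7, and C7 is the ketene carbon, doubly bonded both to C1 and to O5. The alkyne `[CH:9]#[C:8]C` is propyne, with its triple bond between C8 and C9. The product `C[c:8]1[cH:9][o:2][c:6](C2CCCC2)[cH:1][c:7]1=[O:5]` contains a six-membered ring with one oxygen among its members. In that ring, O2 stands between C6 and C9, and C7, now the ring carbonyl carbon bearing O5, stands between C1 and C8. Two bonds form: O2-C9 joins the carbonyl oxygen to the terminal alkyne carbon, and C7-C8 joins the ketene carbon to the methyl-bearing alkyne carbon. No bond breaks as drawn. Within the new ring, O2-C6 drops to a single bond, C6-C1 rises to a double bond, C1-C7 drops to a single bond, and C9-C8 drops to a double bond. Electronic energies in the gas phase are used throughout; the two levels differ in how the energy is computed, not in the structures: the geometries are those of B3LYP-D3(BJ)/def2-SVP; a reaction energy is the difference between the separate, relaxed molecules of the two sides. From B3LYP-D3(BJ)/def2-SVP to B3LYP-D3(BJ)/def2-TZVP this step's reaction energy goes from -62.3 kcal/mol to -54.3 kcal/mol: a shift of +8.0 kcal/mol. For this class (277 counted steps), the median shift is +7.7 kcal/mol and eight of ten fall between +7.0 kcal/mol and +8.8 kcal/mol; among those counted, this step lies inside that span. On a further step of the class, the class's rule gives that step's reaction energy at B3LYP-D3(BJ)/def2-TZVP as the one at B3LYP-D3(BJ)/def2-SVP plus 7.7 kcal/mol, usually to within 1.1 kcal/mol (how far that span reaches from its median); the margin tells how well the one level can stand in for the other in this class, not how accurate either is. Applied to this step, the rule turns -62.3 kcal/mol into -54.6 kcal/mol (plus 7.7 kcal/mol), against -54.3 kcal/mol at B3LYP-D3(BJ)/def2-TZVP; the difference, 0.3 kcal/mol, is inside the margin.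

How often such an estimate holds was counted on some computed cases of the class; for further cases it may hold less often.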